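`C[O:5][C:1](N)(N)[CH:8](C)[OH:7]`

C1-O7 and C8-O5 are the bonds to form, C1-O5 and C8-O7 the bonds to break, in the reaction as drawn: `C[O:5][C:1](N)(N)[CH:8](C)[OH:7]>>C[O:5][CH:8](C)[C:1](N)(N)[OH:7]`. Two carbon-oxygen bonds form and two carbon-oxygen bonds break: this step and the other members of its class, steps that start from one molecule, taken from two public data sets and computed anew, share this pattern of bonds. Of a structure only the changing bonds, and which of them have an atom in common, decide on membership; 9 non-hydrogen atoms is the largest member's size. The reactant is a small open-chain molecule with no formal charge, built on two carbons, C1 and C8, that are bonded to each other. C1 has no hydrogen: besides C8 it carries two amino groups and O5, the oxygen of a methoxy group. C8 carries a methyl group, one hydrogen and O7, the oxygen of a hydroxyl group. The two oxygens exchange carbons: O5 passes from C1 to C8, and O7 passes from C8 to C1. Each of the four bonds in play joins one of these carbons to one of these oxygens, and at the saddle point the reacting atoms C1, O5, C8 and O7 form a ring of four atoms. The product, made of the same atoms as the reactant, is new in two places: C1 now bears a hydroxyl group next to its two amino groups, and C8 now bears a methoxy group next to its methyl group and hydrogen. Electronic energies in the gas phase, barriers from the minimum at the reactant end of the path; both levels on geometries from B3LYP-D3(BJ)/def2-SVP. 69.0 kcal/mol at B3LYP-D3(BJ)/def2-SVP, 72.4 kcal/mol at ωB97M-V/def2-TZVP: this step's barrier moves by +3.4 kcal/mol between the two. Among the 127 steps of its class computed alike the median move is +3.4 kcal/mol; between +0.9 kcal/mol and +5.3 kcal/mol lie eight of ten: this step lies inside that span. The barrier at ωB97M-V/def2-TZVP of a next step computed alike is estimated by its barrier at B3LYP-D3(BJ)/def2-SVP with the class's median added, give or take 2.5 kcal/mol: the sum lay that near in eight of ten or more of the steps counted. If nothing is added, this step's barrier at B3LYP-D3(BJ)/def2-SVP is 3.4 kcal/mol off the one at ωB97M-V/def2-TZVP; the class's median added gives a sum of 72.4 kcal/mol, 0.0 kcal/mol away: within the allowance. This step belongs to the 127 steps counted.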